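Which bonds have to be made and broken in `C[N-:1][N+:3]#[C:8]C(F)(F)F.Fc1cc(F)cc([C:7]#[N:4])c1>>C[n:1]1[n:3][c:8](C(F)(F)F)[n:4][c:7]1-c1cc(F)cc(F)c1`?

Two bonds have to be made, C8-N4 and N1-C7, and the drawing shows none that breaks. C8 and N1 are the two ends of a chain of three atoms, C8, N3 and N1, while C7 and N4 are the two atoms of the cyano group.

As drawn, from left to right, this step is a 1,3-dipolar cycloaddition of a nitrile imine to a cyano group.

Take the nitrile imine first, `C[N-:1][N+:3]#[C:8]C(F)(F)F`. N1 carries a methyl group and a formal negative charge, and a single bond ties it to N3. N3 carries a formal positive charge and is joined to C8 by a triple bond. C8 bears a trifluoromethyl group. Now the other molecule, `[N:4]#[C:7]c1cc(F)cc(F)c1`. C7 is tied to N4 by a triple bond and is also bonded to a carbon of a six-membered benzene ring. That ring carries two fluorine atoms, each meta to the cyano group. N4 is the end of the molecule, bonded to C7 alone.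

The product, `C[n:1]1[n:3][c:8](C(F)(F)F)[n:4][c:7]1-c1cc(F)cc(F)c1`, is a triazole, a five-membered ring of N1, N3, C8, N4 and C7. C8-N3 and N4-C7, each drawn triple in its reactant, are drawn there as ring bonds. The formal charges on N1 and N3 have no counterpart in the product, which is drawn neutral.

Nothing was optimised in a solvent model: the gas-phase geometries are kept, and the energy in such a model is computed on them as they are; every barrier is taken from the separated molecules; one level serves throughout, B3LYP-D3(BJ)/def2-SVP, and the energies are electronic. The barrier of this step is 4.0 kcal/mol in the gas phase, 6.2 kcal/mol in a conductor-like polarizable continuum model of toluene, a shift of +2.2 kcal/mol with the change of medium. In the class as counted, 48 steps, the barrier shifts by a median of +2.1 kcal/mol, in eight of ten steps by +1.2 kcal/mol to +2.6 kcal/mol; this step is one of the counted; it lies within that span. For a further step that belongs to this class, the estimate of the barrier in the conductor-like model of toluene is the value in the gas phase plus 2.1 kcal/mol, plus or minus 0.9 kcal/mol, the span's greatest distance from the median; the margin is as wide as the shift scatters in the class and says nothing of a model's accuracy. This step's barrier by the rule is 4.0 kcal/mol plus 2.1 kcal/mol, which is 6.1 kcal/mol, beside 6.2 kcal/mol computed in the conductor-like model of toluene; the two lie 0.1 kcal/mol apart, inside the margin; with nothing added the gap would be 2.2 kcal/mol.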